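`C[C:1]1(C)[O:6][CH:3]=[C:7]1c1c(F)c(F)c(F)c(F)c1F`

A: One bond has to break, O6-C1, and no bond forms between atoms that were apart. The step as drawn is `C[C:1]1(C)[O:6][CH:3]=[C:7]1c1c(F)c(F)c(F)c(F)c1F>>C[C:1](C)=[C:7](c1c(F)c(F)c(F)c(F)c1F)[CH:3]=[O:6]`.

B: What does the left side hold?

A: A ring of four atoms: C1, O6, C3 and C7. C1 carries two methyl groups, C3 carries one hydrogen, and C7 carries the pentafluorophenyl group. C3 and C7 share the double bond of the ring, and O6 links C3 to C1.

B: And the right side?

A: The ring is gone. The chain runs C1, C7, C3, O6. C7-C1 rises to a double bond, C3-C7 drops to a single bond, and O6-C3 rises to a double bond. O6 is the oxygen of an aldehyde group at C3, C1 keeps its two methyl groups, and C7 keeps the pentafluorophenyl group.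

A: The step drawn here, read from left to right, is a four-electron ring opening of a 2H-oxete.

B: Which bond do we follow along the path?

A: O6-C1, the bond that breaks. Energies are given in electronic energy at B3LYP-D3(BJ)/def2-SVP in the gas phase, unless something else is named, and a barrier is counted from the minimum at the reactant end of the path. By bond order is meant the Wiberg bond order in the IAO basis, by charge the IAO charge.

B: How long is O6-C1 near the start of the stretch, and what is the energy there?

A: 4% into the stretch of the path in which the bonds change, the electronic energy at B3LYP-D3(BJ)/def2-SVP in the gas phase stands at 10.1 kcal/mol above the minimum at the reactant end of the path; O6-C1 is 1.63 Å long (bond order 0.80).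

B: Stay on O6-C1. How long is it further along the stretch, and at what energy?

A: 51% into that stretch the energy stands at 23.3 kcal/mol; O6-C1 is 2.03 Å long (bond order 0.49). The point at 51% of that stretch is not the path's end: its energy stands 40.6 kcal/mol above the minimum at the product end of the path. The step has a reaction energy of -17.3 kcal/mol in electronic energy between the minima at the two ends of the path at B3LYP-D3(BJ)/def2-SVP in the gas phase.

B: Where does O6-C1 reach the middle of its change?

A: O6-C1 reaches half of its change at 53% of the stretch of the path in which the bonds change.

B: And where does the transition state lie?

A: The transition state comes at 61% of that stretch.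

B: How is its position judged by the bond change?

A: Judged by how far the bond change has come at the transition state, 61% (under 40% early, over 60% late), the transition state is late; the per cent of the stretch says where it lies on the way, which is another measure. The path runs in one stage.

B: How high is the climb to the transition state?

A: The climb comes out as a barrier of 23.9 kcal/mol in electronic energy above the minimum at the reactant end of the path at B3LYP-D3(BJ)/def2-SVP in the gas phase. Beside it stands a barrier of 27.4 kcal/mol in electronic energy above the minimum at the reactant end of the path at ωB97M-V/def2-TZVP//B3LYP-D3(BJ)/def2-SVP in the gas phase.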